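The exam question is how far the barrier of the step `CC1=[CH:9][C@@H:7]2[N:4]=[N:2][C@@:1]1(C)[N:10]=[N:6]2>>Cc1[c:1](C)[n:2][n:4][cH:7][cH:9]1.[N:6]#[N:10]` differs from level to level of theory.

On the left, C1 and C7 are the two bridgeheads of a bicycle: C1 bears a methyl group and C7 a hydrogen. Three bridges of two atoms each link them. One is N2 and N4, with N2 on C1 and N4 on C7. One is N10 and N6, with N10 on C1 and N6 on C7. The third is a carbon bridge: a methyl-bearing carbon stands next to C1 and is double-bonded to C9, which bears a hydrogen and stands next to C7. Two bonds must break, C1-N10 and N6-C7. On the right stand a six-membered ring of C1, N2, N4, C7, C9 and the methyl-bearing carbon, with methyl groups on two neighbouring carbons, and the pair N10 and N6 on its own, with N10-N6 drawn as a triple bond.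

As drawn, from left to right, this step is a retro-Diels-Alder loss of dinitrogen from the bicyclic adduct of an azine and an alkyne.

The saddle point and the minima on both sides were optimised at B3LYP-D3(BJ)/def2-SVP, and every other level is a single point on those geometries. What does each single point do to the barrier? How high is the barrier at each level? What reaction energy does each level give? The setting, unless another is named: electronic energy, B3LYP-D3(BJ)/def2-SVP, the gas phase, with a barrier measured from the reactant at its lowest located minimum.

The first single point keeps the functional of the optimisation and changes the basis set. With B3LYP-D3(BJ)/def2-SVP as the reference, B3LYP-D3(BJ)/def2-TZVP//B3LYP-D3(BJ)/def2-SVP moves the barrier, counted from the reactant at its lowest located minimum, by no more than 0.4 kcal/mol, in electronic energy in the gas phase: the two values count as about the same. The next takes a different functional and a different basis set. With B3LYP-D3(BJ)/def2-SVP as the reference, M06-2X/6-311+G(d,p)//B3LYP-D3(BJ)/def2-SVP moves the barrier, counted from the reactant at its lowest located minimum, by no more than 0.6 kcal/mol, in electronic energy in the gas phase: the two values count as about the same. Then a third functional comes in, with the basis set of the optimisation. With B3LYP-D3(BJ)/def2-SVP as the reference, PBE0-D3(BJ)/def2-SVP//B3LYP-D3(BJ)/def2-SVP gives a barrier, counted from the reactant at its lowest located minimum, that is 1.3 kcal/mol higher, in electronic energy in the gas phase. The same functional then takes the basis set of the first single point. With B3LYP-D3(BJ)/def2-SVP as the reference, PBE0-D3(BJ)/def2-TZVP//B3LYP-D3(BJ)/def2-SVP moves the barrier, counted from the reactant at its lowest located minimum, by no more than 1.0 kcal/mol, in electronic energy in the gas phase: the two values count as about the same. The last single point pairs a fourth functional with that basis set. With B3LYP-D3(BJ)/def2-SVP as the reference, ωB97M-V/def2-TZVP//B3LYP-D3(BJ)/def2-SVP moves the barrier, counted from the reactant at its lowest located minimum, by no more than 0.9 kcal/mol, in electronic energy in the gas phase: the two values count as about the same.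

Now the barriers themselves, in the same order of levels. On the geometries optimised at B3LYP-D3(BJ)/def2-SVP, the saddle point's and those of the minima on both sides, the barrier in electronic energy above the reactant at its lowest located minimum in the gas phase comes to 1.0 kcal/mol at B3LYP-D3(BJ)/def2-SVP, 0.6 kcal/mol at B3LYP-D3(BJ)/def2-TZVP, 1.6 kcal/mol at M06-2X/6-311+G(d,p), 2.3 kcal/mol at PBE0-D3(BJ)/def2-SVP, 2.0 kcal/mol at PBE0-D3(BJ)/def2-TZVP and 1.9 kcal/mol at ωB97M-V/def2-TZVP.

The energy of the whole step remains, again level by level. The optimisation's own level yields a reaction energy of -59.7 kcal/mol at B3LYP-D3(BJ)/def2-SVP in the gas phase, in electronic energy, between the separate, relaxed molecules of the two sides. The first single point comes to a reaction energy of -63.9 kcal/mol at B3LYP-D3(BJ)/def2-TZVP//B3LYP-D3(BJ)/def2-SVP in the gas phase, in electronic energy, between the separate, relaxed molecules of the two sides. The next stands at a reaction energy of -61.7 kcal/mol at M06-2X/6-311+G(d,p)//B3LYP-D3(BJ)/def2-SVP in the gas phase, in electronic energy, between the separate, relaxed molecules of the two sides. The third functional brings a reaction energy of -52.3 kcal/mol at PBE0-D3(BJ)/def2-SVP//B3LYP-D3(BJ)/def2-SVP in the gas phase, in electronic energy, between the separate, relaxed molecules of the two sides. With its second basis set comes a reaction energy of -54.4 kcal/mol at PBE0-D3(BJ)/def2-TZVP//B3LYP-D3(BJ)/def2-SVP in the gas phase, in electronic energy, between the separate, relaxed molecules of the two sides. The last single point arrives at a reaction energy of -61.7 kcal/mol at ωB97M-V/def2-TZVP//B3LYP-D3(BJ)/def2-SVP in the gas phase, in electronic energy, between the separate, relaxed molecules of the two sides.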